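What has to happen to the bonds in `CN(C)C(=O)[CH2:8][CH2:7][N+:9](C)(C)[O-:6]>>CN(C)C(=O)[CH:8]=[CH2:7].C[N:9](C)[OH:6]`?

The bond to make is H8-O6, and the bonds to break are H8-C8 and C7-N9. As drawn, from left to right, this step is a Cope elimination. The reactant `CN(C)C(=O)[CH2:8][CH2:7][N+:9](C)(C)[O-:6]` is an amine oxide on a two-carbon chain. C8 carries H8, a second hydrogen, C7 and the carbonyl carbon of a dimethylamide group. C7 is a methylene carbon joined to C8 and N9. N9 bears two methyl groups and O6; it has a formal positive charge, and O6 has a formal negative charge. H8 passes from C8 to O6, and N9 leaves C7, taking O6 with it. C8-C7 rises to a double bond. Two products result. One is `[CH2:7]=[CH:8]C(=O)N(C)C`, in which C7 is a methylene end and C8 holds the dimethylamide group and one hydrogen. The other is `C[N:9](C)[OH:6]`, in which N9 and O6 are neutral and O6 carries the former H8.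

Nothing was optimised in a solvent model: the gas-phase geometries are kept, and the energy in such a model is computed on them as they are; every barrier here is an electronic energy at B3LYP-D3(BJ)/def2-SVP; as its zero a barrier has the reactant at its lowest located minimum. This step has a barrier of 11.7 kcal/mol in the gas phase and one of 13.8 kcal/mol in a conductor-like polarizable continuum model of toluene, a shift of +2.1 kcal/mol with the change of medium. Looking at all 73 counted steps of this class, the median of the shifts is +2.4 kcal/mol, and +1.4 kcal/mol to +3.0 kcal/mol is the span of eight in ten; this step belongs to those counted and lies within that span. With a further step of the class in view, the class's rule gives that step's barrier in the conductor-like model of toluene as the one in the gas phase plus 2.4 kcal/mol; the margin that goes with the estimate is 1.0 kcal/mol (so far does the span reach from its median); the margin is on the shift alone, not on how true the continuum model is. For the step at hand, 11.7 kcal/mol plus 2.4 kcal/mol gives 14.1 kcal/mol; computed in the conductor-like model of toluene, the barrier is 13.8 kcal/mol, and that leaves 0.3 kcal/mol, inside the margin; with nothing added the gap would be 2.1 kcal/mol.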